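Bonds to sort out, for the ring opening `c1cncc([C@H:9]2[CH:7]=[CH:4][O:2]2)c1>>c1cncc(/[CH:9]=[CH:7]\[CH:4]=[O:2])c1`. O2-C9 breaks. That is the one bond lost in this step, and none forms. O2-C4 rises to a double bond, C7-C9 rises to a double bond, and C4-C7 drops to a single bond, all in the same step.

Now the starting molecule, `C1=C[C@H](c2cccnc2)O1`, with labels `c1cncc([C@H:9]2[CH:7]=[CH:4][O:2]2)c1`. It is a four-membered ring of one oxygen and three carbons, with a pyridine ring as its one substituent. Going round the four-membered ring: O2 stands between C4 and C9, C4 and C7 share the ring's double bond, and C7 and C9 share a single bond. C9 is the one saturated carbon of that ring and the stereocentre of the molecule. It carries a hydrogen and the pyridine ring, attached through the pyridine carbon meta to the nitrogen. C7 and C4 each carry one hydrogen and no other group. O2 carries no substituent.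

The product is `O=C/C=C\c1cccnc1`, with labels `c1cncc(/[CH:9]=[CH:7]\[CH:4]=[O:2])c1`. It is an open chain of three carbons, C4, C7 and C9, with O2 at one end and the pyridine ring at the other. C4 is the aldehyde carbon, holding O2 and its one hydrogen. C7 is the middle carbon of the chain, with its one hydrogen. C9 keeps its hydrogen and the pyridine ring, and it is now a carbon of the alkene, so the stereocentre is gone. The alkene is drawn in the (Z) form, with the pyridine ring and the aldehyde group on the same side of it. Reactant and product are isomers, and each hydrogen stays on its own carbon. The pyridine ring stays on C9, with its own atoms bonded as in the reactant.

This reaction's class has a card, which rests on 30 reactions of our own computing; each is, as drawn, a four-electron ring opening of a 2H-oxete, and has a path that joins its two ends; all of them are computed here along the path that forms the new stereogenic double bond in the (Z) form, and have an aryl or hetaryl group as their varied group. At ωB97M-V/def2-TZVP//B3LYP-D3(BJ)/def2-SVP in the gas phase, all energies are electronic; a barrier counts from the minimum at the reactant end of the path. The card's median barrier is 29.4 kcal/mol, and eight of ten of its barriers lie between 26.4 kcal/mol and 31.3 kcal/mol. With each member left out in turn, the median of the others misses its barrier by 1.8 kcal/mol on the mean and comes within two kcal/mol for 53% of them. Left out in its turn, this reaction is given 29.3 kcal/mol. The barrier from the calculation itself is 29.5 kcal/mol. That lies inside the span of the card's middle eight tenths. The estimate missed by 0.2 kcal/mol, too low; that is smaller than the card's mean error of 1.8 kcal/mol. At the saddle point, O2-C9 measures 2.04 Å to 2.08 Å in eight of ten of the card's reactions, 2.06 Å by the card's estimate and 2.07 Å in the calculation. As judged by how far its bonds have changed, the saddle point is central.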